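What happens to this ring closure when the bromo group on the diene is replaced by a formyl group?

Good question; let us begin with what the drawing tells us. Here is the reaction of the formyl member: `O=C[C:5]([CH:1]=[CH2:6])=[CH2:7].Fc1c(F)c(F)c(C[CH:3]=[O:9])c(F)c1F>>O=C[C:5]1=[CH:1][CH2:6][C@@H:3](Cc2c(F)c(F)c(F)c(F)c2F)[O:9][CH2:7]1`. The bromo member uses the diene `[CH2:6]=[CH:1][C:5](=[CH2:7])Br` in place of `[CH2:6]=[CH:1][C:5](=[CH2:7])C=O`, and the aldehyde `[O:9]=[CH:3]Cc1c(F)c(F)c(F)c(F)c1F` stays the same. In both reactions, C6-C3 forms and C7-O9 forms, and a six-membered ring closes. C1-C5 rises to a double bond, C5-C7 and C6-C1 drop to single bonds, and C3-O9 drops to a single bond.

Now find the group that varies. It sits on C5, an atom on which neither new bond forms. C5 is bonded directly to C7, one end of the new C7-O9 bond. C6, one end of the new C6-C3 bond, lies two bonds away through C1.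

That leaves some plain questions. How high is each barrier? How long is each new bond at each transition state, and how far has each come? Where does each reaction end?

Take the barriers to begin with. For the energies, here the level is ωB97M-V/def2-TZVP//B3LYP-D3(BJ)/def2-SVP in the gas phase, energies are told in electronic energy and a barrier is measured from the separated molecules, save where something else is named. From the bromo member to the formyl member the barrier in electronic energy above the separated molecules at ωB97M-V/def2-TZVP//B3LYP-D3(BJ)/def2-SVP in the gas phase goes down by 4.3 kcal/mol, from 27.8 kcal/mol to 23.5 kcal/mol.

Now look at each transition state, one bond at a time. The group stands on C5, directly bonded to C7. The bond to take up now is C7-O9. C7-O9 at the transition state of the formyl member, 1.96 Å, is shorter than that bond at the transition state of the bromo member, 2.02 Å. Then comes the bond at the other end of the diene. C6-C3 at the transition state of the formyl member, 2.17 Å, is longer than that bond at the transition state of the bromo member, 2.09 Å.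

Lengths are one measure, and bond orders are another. For those, bond orders are Wiberg bond orders in the IAO basis, at B3LYP-D3(BJ)/def2-SVP. How far have the two bonds come? The mean share of their change in bond order that the two forming bonds have made at the transition state of the bromo member, 40%, and that at the transition state of the formyl member, 40%, are about the same. Within the formyl member, at the transition state of the formyl member, C7-O9 and C6-C3 are about equally far along. And how evenly do the bonds change in each member? The synchronicity at the transition state of the formyl member, 0.99, is larger than that at the transition state of the bromo member, 0.91. Along the path, the transition state of the bromo member is central, and the transition state of the formyl member is early.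

Next, look at where the step ends. The reaction energy in electronic energy between the separate, relaxed molecules of the two sides at ωB97M-V/def2-TZVP//B3LYP-D3(BJ)/def2-SVP in the gas phase for the formyl member, -32.7 kcal/mol, is lower than that for the bromo member, -30.0 kcal/mol. Beside the first pair of barriers stands a second pair: the barrier in electronic energy above the separated molecules at B3LYP-D3(BJ)/def2-SVP in the gas phase for the bromo member, 22.3 kcal/mol, is higher than that for the formyl member, 17.8 kcal/mol.

Now put the two structural changes next to the barrier. Does the C6-C3 distance at the transition state go along with the barrier in this pair?

In this pair the lower barrier in electronic energy above the separated molecules at ωB97M-V/def2-TZVP//B3LYP-D3(BJ)/def2-SVP in the gas phase goes with the longer C6-C3 distance at the transition state.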